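`Fc1c(F)c(F)c([C@H:1]([CH:4]=[CH2:7])[O:3][C:5](C(Cl)(Cl)Cl)=[NH:2])c(F)c1F`

As a synthetic chemist I look first at what hangs on the reacting atoms. C1 carries one hydrogen, a pentafluorophenyl ring, the oxygen O3 and a vinyl group made up of C4 and C7. C7 is the open end of that vinyl group, a methylene carbon with two hydrogens and no other substituent. O3 links C1 to C5, and C5 holds a trichloromethyl group and a double bond to the nitrogen N2. N2 carries one hydrogen, in both structures.

Written out with its labels, the step runs `Fc1c(F)c(F)c([C@H:1]([CH:4]=[CH2:7])[O:3][C:5](C(Cl)(Cl)Cl)=[NH:2])c(F)c1F>>Fc1c(F)c(F)c(/[CH:1]=[CH:4]\[CH2:7][NH:2][C:5](C(Cl)(Cl)Cl)=[O:3])c(F)c1F`.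

The step drawn here, read from left to right, is a [3,3]-sigmatropic rearrangement of an allylic imidate to an amide (the Overman type).

Comparing the two sides, the new bond N2-C7 forms and O3-C1 breaks. C5-O3 rises to a double bond, and N2-C5 drops to a single bond. On the carbon side, C1-C4 rises to a double bond, and C4-C7 drops to a single bond. The atoms run in one chain, N2, C5, O3, C1, C4, C7, so the new bond joins the two ends of that chain. The pentafluorophenyl ring stays on C1, and the trichloromethyl group stays on C5.

Now for the energies: what follows is electronic energy at B3LYP-D3(BJ)/def2-SVP in the gas phase wherever nothing else is named, with each barrier counted from the minimum at the reactant end of the path. How high is the pass over which all this has to go? The calculation gives a barrier in electronic energy above the minimum at the reactant end of the path at B3LYP-D3(BJ)/def2-SVP in the gas phase that comes to 28.4 kcal/mol, and beside it stands a barrier in electronic energy above the minimum at the reactant end of the path at ωB97M-V/def2-TZVP//B3LYP-D3(BJ)/def2-SVP in the gas phase that comes to 36.4 kcal/mol. Where on the path does the transition state lie? The transition state lies at 40% of the stretch of the path in which the bonds change. In the calculation, the reacting atoms at the transition state form a ring of six atoms, in the chair shape.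

To follow the bonds themselves, note that the bond orders are of Wiberg's kind, in the IAO basis and the charges are IAO charges. How far have the bond changes come at the transition state? Judged by how far the bond changes have come at the transition state, 39% on average (under 40% early, over 60% late), the transition state is early; the per cent of the stretch says where it lies on the way, which is another measure. The path has a single stage.

Do N2-C7 and O3-C1 change together or one after the other? Along the path O3-C1 changes before N2-C7.

Looking at N2-C7 and O3-C1 once the saddle point is passed, at 50% of the stretch of the path in which the bonds change the electronic energy at B3LYP-D3(BJ)/def2-SVP in the gas phase is 27.6 kcal/mol above the minimum at the reactant end of the path, with N2-C7 at 2.26 Å (bond order 0.31), O3-C1 at 2.08 Å (0.26). Then, for N2-C7 and O3-C1, at 98% of that stretch the energy is -2.0 kcal/mol, with N2-C7 at 1.57 Å (bond order 0.90), O3-C1 at 2.47 Å (0.02). At 98% of that stretch the path is not yet at its end: the energy there lies 24.9 kcal/mol above the minimum at the product end of the path. The whole step has a reaction energy in electronic energy between the minima at the two ends of the path at B3LYP-D3(BJ)/def2-SVP in the gas phase that comes to -26.9 kcal/mol.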